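I take the reaction as drawn: `CN1[CH2:5][CH:9]=[C:1](c2ncco2)[CH2:8]1>>Cn1[cH:5][cH:9][c:1](-c2ncco2)[cH:8]1.[H][H]`. The forecaster thought first of the two carbons that flank the ring nitrogen. It pictured each of them giving up one hydrogen. It pictured the ring being drawn into a conjugated system as those hydrogens left. As drawn, from left to right, this step is a loss of dihydrogen from a five-membered ring (a 1,4-elimination across the ring).

I read the drawing slowly before going on. The ring has five atoms: the nitrogen, C5, C9, C1 and C8. Both C5 and C8 are bonded to the nitrogen. C9 sits between C5 and C1. C1 sits between C9 and C8. A double bond joins C9 and C1. C5 carries H5. C8 carries H8. So the two departing hydrogens stand on atoms linked through the nitrogen. The methyl group stands on that nitrogen. The oxazole ring stands on C1. Both groups stay attached on the two sides of the arrow. Two bonds break: H5-C5 and C8-H8. One bond forms: H5-H8. The right side holds two species, the ring compound and dihydrogen.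

How high is the climb? The forecaster reasoned that two strong carbon-hydrogen bonds would have to break in one step. It expected the two hydrogens to have to approach each other on the same face of the ring. The forecaster thought the methyl group would ease the climb slightly. It judged that the oxazole ring would shift the barrier only marginally. It guessed its figure from those two costs.

What should the saddle point look like? The forecaster pictured both carbon-hydrogen bonds as stretched but not severed. It expected the two hydrogens to have closed to a short contact. It reasoned that the transfer would be synchronous and symmetric. It argued that breaking and making would be matched. The forecaster concluded that the transition state would be central.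

I turn to the calculation and settle the energy. Energies are given in electronic energy at ωB97M-V/def2-TZVP//B3LYP-D3(BJ)/def2-SVP in the gas phase, unless something else is named, and a barrier is counted from the minimum at the reactant end of the path. For the climb, the calculation gives a barrier of 48.0 kcal/mol in electronic energy above the minimum at the reactant end of the path at ωB97M-V/def2-TZVP//B3LYP-D3(BJ)/def2-SVP in the gas phase. The blind forecast of 42.0 kcal/mol for the barrier in electronic energy above the minimum at the reactant end of the path at ωB97M-V/def2-TZVP//B3LYP-D3(BJ)/def2-SVP in the gas phase was 6.0 kcal/mol too low. The step as a whole comes with a 4.0 kcal/mol reaction energy in electronic energy between the minima at the two ends of the path at ωB97M-V/def2-TZVP//B3LYP-D3(BJ)/def2-SVP in the gas phase.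

Now the geometry, one bond at a time. I anchor the new bond on its final value. H5-H8 ends up with an H5-H8 distance of 0.76 Å at the product end of the path. The optimised saddle point has an H5-H8 distance of 1.12 Å at the transition state. The forecast of 1.02 Å for H5-H8 was 0.10 Å too short, which counts as a hit.

Next comes the breaking bond on C8. The path opens with a C8-H8 distance of 1.12 Å at the reactant end of the path. The saddle point holds a C8-H8 distance of 1.48 Å at the transition state. The forecast of 1.45 Å for C8-H8 was 0.03 Å too short, which counts as a hit.

Then the breaking bond on C5. The path opens with an H5-C5 distance of 1.12 Å at the reactant end of the path. The saddle point holds an H5-C5 distance of 1.52 Å at the transition state. I set the two side by side. H5-C5 at the transition state, 1.52 Å, is longer than C8-H8, 1.48 Å.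

Now the electrons. The charges are IAO charges and the bond orders are of Wiberg's kind, in the IAO basis, at B3LYP-D3(BJ)/def2-SVP. I pair each atom with itself. The calculation has H5 with a charge of 0.10 e at the reactant end of the path and H5 with a charge of -0.02 e at the transition state. Its partner shows H8 with a charge of 0.10 e at the reactant end of the path and H8 with a charge of -0.01 e at the transition state. On the carbon side I note C5 with a charge of -0.13 e at the reactant end of the path and C5 with a charge of -0.09 e at the transition state. The other carbon shows C8 with a charge of -0.13 e at the reactant end of the path and C8 with a charge of -0.08 e at the transition state.

I go round the ring next. The saddle point carries a bond order of 1.22 for C5-C9, a bond order of 1.16 for C1-C8 and a bond order of 1.57 for C9-C1. Then I look at the bonds to hydrogen. The bond order of H5-C5 at the transition state, 0.47, and that of C8-H8, 0.49, are about the same. The new bond carries a bond order of 0.39 for H5-H8 at the transition state.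

How far has each one come? H5-H8 stands at 39% of its change in bond order. H5-C5 stands at 49% of its change in bond order. C8-H8 stands at 47% of its change in bond order. H5-C5 and C8-H8 are about equally far along at the transition state. The three forming and breaking bonds have made 45% of their change in bond order on average at the transition state. The blind forecast that the transition state would be central holds: the saddle point is central.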